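Question: for the rearrangement `[H]/N=[C:7](N)\[C:8]([OH:3])=[CH:9]/O>>[H]/N=[C:7](/N)[CH:9](O)/[C-:8]=[O+:3]\[H]`, describe which bonds change, follow the path from the reactant end to the product end, and give the barrier.

The bonds change in a ring of three atoms, C7, C8 and C9. In the reactant `[H]/N=[C:7](N)\[C:8]([OH:3])=[CH:9]/O`, C7 is the carbon that carries the imine nitrogen and the amino group, and it is bonded to C8. C8 bears the hydroxyl oxygen O3 and is drawn with a double bond to C9, which carries one hydrogen and a second hydroxyl group. In the product `[H]/N=[C:7](/N)[CH:9](O)/[C-:8]=[O+:3]\[H]`, C7 with its two nitrogen atoms is attached to C9, and C8 has kept only C9 and O3 as neighbours. So the drawn structures ask for two events: C7-C9 forms and C8-C7 breaks. The whole nitrogen-bearing carbon moves from one carbon of the former double bond to its neighbour. Around this shift the drawing changes as well: C8-C9 drops to a single bond, and C8-O3 rises to a double bond, which leaves a formal negative charge on C8 and a formal positive charge on O3, whose hydrogen stays in place.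

Three questions are open. Where do the atoms of the ring stand, and what is the energy, near the start of the stretch in which the bonds change? Where on that stretch does the transition state lie? How high is the barrier?

Two conventions are needed to follow the path. For the bonds, by bond order is meant the Wiberg bond order in the IAO basis, by charge the IAO charge. For the energies, barriers are counted from the minimum at the reactant end of the path; unless something else is named they are given in electronic energy, in the gas phase, at B3LYP-D3(BJ)/def2-SVP.

Look at the ring near the reactant end, at the bonded pair C8-C7 and at the open side C7-C9. The calculation gives that at 3% of the stretch of the path in which the bonds change the electronic energy at B3LYP-D3(BJ)/def2-SVP in the gas phase is 33.6 kcal/mol above the minimum at the reactant end of the path, with C7-C9 at 2.24 Å (bond order 0.05), C8-C7 at 1.54 Å (0.94).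

Next, look for the top of the profile and for the position of C7 between its two carbon neighbours there. According to the calculation, the transition state comes at 59% of the stretch of the path in which the bonds change. At that place the three ring atoms can be read again: at 59% of the stretch of the path in which the bonds change the electronic energy at B3LYP-D3(BJ)/def2-SVP in the gas phase is 68.1 kcal/mol above the minimum at the reactant end of the path, with C7-C9 at 1.87 Å (bond order 0.48), C8-C7 at 1.92 Å (0.42). As for the position of this saddle point, judged by how far the bond changes have come, the transition state is central.

How is the change spread over the path? The calculation finds that along the path the bonds change in one stage. For the two bonds of the shift, C8-C7 reaches half of its change at 52% of the stretch of the path in which the bonds change, and C7-C9 reaches half of its change at 56% of that stretch.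

What remains is the height of the climb. For the migration of C7 the calculation gives a 68.1 kcal/mol barrier in electronic energy above the minimum at the reactant end of the path at B3LYP-D3(BJ)/def2-SVP in the gas phase. Single-point energies on the same geometries give a 65.9 kcal/mol barrier in electronic energy above the minimum at the reactant end of the path at ωB97M-V/def2-TZVP//B3LYP-D3(BJ)/def2-SVP in the gas phase.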